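Look at the drawing with me: `CC(C)(C)[S@:9](=[O:1])[S:2][CH2:5]C#N>>CC(C)(C)[S:9][OH:1].N#C[CH:5]=[S:2]`. As drawn, from left to right, this step is a syn elimination of a thiosulfinate over five centres, giving a thiocarbonyl compound and a sulfenic acid. What sits at the reacting atoms of the reactant, `CC(C)(C)[S@:9](=[O:1])[S:2][CH2:5]C#N`? S9 is drawn as a stereocentre, and it carries a tert-butyl group, the doubly bonded O1 and S2. Next to S2 stands C5, a methylene carbon with H5, a further hydrogen and the cyano group. And on the other side of the arrow? You find two molecules. The sulfenic acid `CC(C)(C)[S:9][OH:1]` has S9 bonded to O1, with the former H5 on O1. The thiocarbonyl compound `N#C[CH:5]=[S:2]` has S2 doubly bonded to C5, which bears the cyano group and one hydrogen. Which bonds change? H5 passes from C5 to O1: H5-C5 breaks and H5-O1 forms. S2-S9 breaks. C5-S2 rises to a double bond, and S9-O1 drops to a single bond. What do the reacting atoms form at the saddle point? You get a ring of five atoms: H5, O1, S9, S2 and C5. One level serves throughout, B3LYP-D3(BJ)/def2-SVP, and the energies are electronic; barriers are heights above the reactant at its lowest located minimum; every structure stays as optimised in the gas phase; a solvent model changes the energy alone. For this step a barrier of 13.6 kcal/mol in a conductor-like polarizable continuum model of acetonitrile stands beside one of 13.4 kcal/mol in the SMD (solvation model based on density) continuum model of acetonitrile: the change of model shifts the barrier by -0.2 kcal/mol. Looking at all 89 counted steps of this class, the median shift of the barrier is -0.5 kcal/mol; eight of ten lie between -0.7 kcal/mol and -0.3 kcal/mol; this step is one of the counted; it lies above that span. Where a further step of this class comes in, to get the barrier in the SMD model of acetonitrile, take 0.5 kcal/mol off the one in the conductor-like model of acetonitrile, the margin being 0.2 kcal/mol, the span's greatest distance from the median; the margin speaks of the shift alone and leaves open whether either model is right. This step's barrier by the rule is 13.6 kcal/mol less 0.5 kcal/mol, which is 13.1 kcal/mol; the barrier computed in the SMD model of acetonitrile is 13.4 kcal/mol, and that leaves 0.3 kcal/mol, outside the margin; had nothing been taken off, only 0.2 kcal/mol would lie between the two: this step is served better without the rule. A basis as small as def2-SVP describes oxidised sulfur poorly. On the same geometries the more reliable ωB97M-V/def2-TZVP puts this step's gas-phase barrier 8.4 kcal/mol higher than B3LYP-D3(BJ)/def2-SVP does.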